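The first molecule, `[NH:3]=[CH2:7]`, is as plain as an imine gets: N3 carries one hydrogen, C7 carries two, and a double bond joins them. The second, `C#C[NH:2][C:9]#C`, has a central N2 with one hydrogen and an ethynyl group on either side; C9 is the alkyne carbon of one of these groups that is attached to N2. The two ethynyl arms are alike as drawn, so labelling one of them is only a matter of naming.

In the product `C#C[NH:2][CH2:7][NH:3][C:9]#C` the methylene carbon C7 stands between the two nitrogens, and the ethynyl group of C9 now hangs on N3. Reading the two sides against each other gives the list of changes. C7-N2 forms. N3-C9 forms. N2-C9 breaks. C7-N3 drops to a single bond. The imine is thus inserted between N2 and one of its ethynyl groups, and the four reacting atoms N2, C7, N3 and C9 form a ring of four atoms at the transition state.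

Three things are open. Do the bonds change all at once, or one by one? Where on the path does the top lie? How high is it?

A word on the conventions is needed here: the level is B3LYP-D3(BJ)/def2-SVP in the gas phase and the energies are given in electronic energy, unless something else is named; a barrier is counted from the complex of the two partners; bond orders are Wiberg bond orders in the IAO basis.

The sequence comes next, and the pair to ask about is the new bond from the imine nitrogen to the alkyne carbon and the old bond that the same carbon gives up. In the calculation, along the path N3-C9 changes before N2-C9. For the two new bonds, along the path C7-N2 lags behind N3-C9.

Where is the top of the path, and what does the four-membered ring look like there? What matters at this place is how close each pair of ring atoms stands. The computed path shows that at 62% of the stretch of the path in which the bonds change the electronic energy at B3LYP-D3(BJ)/def2-SVP in the gas phase is 62.0 kcal/mol above the complex of the two partners, with C7-N2 at 1.93 Å (bond order 0.49), N3-C9 at 1.52 Å (0.84), N2-C9 at 1.54 Å (0.80).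

What remains to look at is the product end of the stretch, where the question is how the ethynyl carbon stands between its old nitrogen and its new one. There, at 98% of that stretch the energy is 25.0 kcal/mol, with C7-N2 at 1.48 Å (bond order 0.96), N3-C9 at 1.39 Å (1.11), N2-C9 at 2.04 Å (0.13).

How high is the climb as a whole? The optimised saddle point corresponds to a barrier of 62.0 kcal/mol in electronic energy above the complex of the two partners at B3LYP-D3(BJ)/def2-SVP in the gas phase. A single-point energy on the same geometries yields a barrier of 62.9 kcal/mol in electronic energy above the complex of the two partners at ωB97M-V/def2-TZVP//B3LYP-D3(BJ)/def2-SVP in the gas phase.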